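`c1cc(c(cc1)Cl)C(CC(c1ccc(O[C@H]2[C@H](O)[C@H]([C@H](O)[C@H](O2)CO)O)[c:6]c1OC[CH:5]=[CH2:9])=O)=O`

Which bonds have to be made and broken among C9, C6 and C5 in `c1cc(c(cc1)Cl)C(CC(c1ccc(O[C@H]2[C@H](O)[C@H]([C@H](O)[C@H](O2)CO)O)[c:6]c1OC[CH:5]=[CH2:9])=O)=O>>O=C(c1ccc([c:6]2c1OC[CH:5][CH2:9]2)O[C@@H]1O[C@H](CO)[C@H]([C@H](O)[C@H]1O)O)CC(c1c(Cl)cccc1)=O`? Reading the two sides against each other, C9-C6 forms, and it is the one new bond drawn. No bond is drawn as breaking. C9-C5 drops to a single bond, from the double bond of the allyl group. The step is an attack of an aryl radical on an allyl group that closes a six-membered ring. What sits around the reacting atoms? C6 is the ring carbon drawn without hydrogen. On one side it has the ring carbon that bears the allyl oxygen, and on the other the ring carbon that bears the oxygen of the sugar. C9 is the terminal methylene of the allyl group. C5 is the inner carbon, joined to the methylene next to the allyl oxygen. In the product, C5 is the carbon drawn as the radical centre.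

What has to be known about the double bond on the reactant side? The calculation finds C9-C5 measuring 1.32 Å in the path's first minimum. How far apart are C9 and C6 at the saddle point, and what has become of the double bond there? The computed structure has C9-C6 measuring 2.40 Å in the transition state, alongside C9-C5 measuring 1.34 Å at the saddle point. And the product? Its new ring carries a C9-C6 length of 1.51 Å at the product end, beside a C9-C5 distance of 1.48 Å at the path's end.

Energies need a convention: gas-phase electronic energy is meant, measured from the minimum at the start of the path. The origin of both geometries and energies is a neural network potential named OrbMol v2. How high is the climb to this transition state? The computation returns a barrier that comes to 2.7 kcal/mol. And what is the balance of the whole step? The closure comes out with a reaction energy of -43.4 kcal/mol between the path's two minima. The path started from one initial conformer. The potential stands in for ωB97M-V with def2-TZVPD.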